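Which bonds have to be made and broken in `FC(F)(F)O[C:8]([S:6][CH2:1][CH:3]=[CH2:2])=[CH2:7]>>FC(F)(F)O[C:8](=[S:6])[CH2:7][CH2:2][CH:3]=[CH2:1]`, and what does the calculation say about this step?

The bond to make is C7-C2, and the bond to break is S6-C1. The step drawn here, read from left to right, is a Claisen-type [3,3]-sigmatropic rearrangement of an allyl vinyl or allyl aryl ether, sulfide or amine.

Take each side in turn. The reactant is a sulfide: S6 carries an allyl group through its methylene carbon C1, and that group runs on through C3, which bears one hydrogen, to the methylene end C2, with a double bond between C3 and C2. S6 is also bonded to C8, a vinyl carbon joined by a double bond to the methylene end C7. C8 bears an oxygen as well, and that oxygen carries a trifluoromethyl group.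

The product is a thiocarbonyl compound with a terminal alkene at the end of its chain. In it, S6 is bonded to C8 alone, and C8-S6 rises to a double bond. C7-C8 drops to a single bond, which makes C7 a methylene carbon between C8 and C2. C3-C2 drops to a single bond, and C2 is a methylene carbon too. C1-C3 rises to a double bond, with C1 as the methylene end of the chain.

The energies are electronic, in the gas phase; the geometries come from B3LYP-D3(BJ)/def2-SVP and stay the same at both levels; each reaction energy is taken between the reactant and the product, each at its lowest located minimum. This step's reaction energy is -9.2 kcal/mol at M06-2X/def2-TZVP and -9.9 kcal/mol at ωB97M-V/def2-TZVP; the shift is -0.7 kcal/mol. Within the class, over 2,197 counted steps, the median shift is -2.6 kcal/mol and eight of ten fall between -3.4 kcal/mol and -1.4 kcal/mol; this step, one of those counted, lies over that span. For a further step of this class, the estimate of the reaction energy at ωB97M-V/def2-TZVP is the value at M06-2X/def2-TZVP less 2.6 kcal/mol, give or take 1.2 kcal/mol, that span's farthest reach from its median; that margin is on the change of level alone. Applied to this step, the rule turns -9.2 kcal/mol into -11.8 kcal/mol (less 2.6 kcal/mol), against -9.9 kcal/mol at ωB97M-V/def2-TZVP; the difference, 1.9 kcal/mol, is outside the margin.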